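The same drawing stands on both sides of this step, every ring and every chain in its place. I begin there. `c1cn2[c:7](/C=[N:8]/N/C(N)=N/[H])[c:9](-[c:1]3[c:2]([Cl:6])c(c(c[cH:5]3)Cl)Cl)[n:3]c2s1` I read the labels one at a time. No bond forms or breaks: this is a biaryl-type turn through the plane. My axis is C9-C1, the single bond between the two ring systems. On the C9 side I see a fused pair of five-membered rings. One holds N3 and a bridgehead nitrogen, and the other holds sulfur and that same bridgehead nitrogen. On the C1 side I see a benzene ring with three chlorines in a row, starting at C2, and a hydrogen, H5, on C5. From C7 a chain leaves through an imine carbon, reaches N8, and ends in a guanidine group. Both geometries and energies rest on OrbMol v2 (a neural network potential). I go back to the axis. Of the four atoms beside the axis, C2 bears a chlorine, C5 bears a hydrogen, C7 bears an alkene or imine carbon and N3 is bare. I mark those four atoms on my drawing. Now my questions. Which atom meets which when one ring passes through the plane of the other? How far must each ring turn to get there? How near does N8 come to H5? How near does N3 come to Cl6? Does the axis bond hold its length? Does the angle at C9 give way? What does the passage cost, and where does the finish sit against the outset? I take the pairing first. In the flat form C7 lines up with C5, and N3 with C2. That gives me two meetings to watch, one on each edge of the axis. Next comes the turn itself. At the top the twist of one ring against the other comes to 2°; it is about 60° at the outset and about 65° at the finish. At the top the torsion C7-C9-C1-C2 comes to 178°. I look at the chain now. At the top, where C7 meets C5, N8···H5 is down to 2.10 Å. I cross to the other edge. Where N3 passes C2, N3···Cl6 closes to 2.85 Å at the top. The frame around the axis comes next. C9-C1 is 1.48 Å at all three points. The angle N3-C9-C1 goes from 120° at the outset to 121° at the top and to 120° at the finish. That settles the shape at all three points. The potential imitates ωB97M-V/def2-TZVPD. Now I turn to the energies. The scale is gas-phase electronic energy, from the starting minimum. To reach the top I pay a barrier of 9.3 kcal/mol. One starting conformer underlies the barrier. The end lies at 0.1 kcal/mol against the start, which counts as level. Only this passage was computed, not the one that brings C7 past C2.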